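`C[C:9]#[N+:4][N-:6]c1ccccc1.CO[C:5]#[CH:7]`

C9-C5 and N6-C7 are the two bonds to be made in `C[C:9]#[N+:4][N-:6]c1ccccc1.CO[C:5]#[CH:7]>>CO[c:5]1[c:9](C)[n:4][n:6](-c2ccccc2)[cH:7]1`.

As drawn, from left to right, this step is a 1,3-dipolar cycloaddition of a nitrile imine to an alkyne.

Which atoms meet? In the first partner, `C[C:9]#[N+:4][N-:6]c1ccccc1`, C9 carries the methyl group and is drawn with a triple bond to N4. N4 bears the positive formal charge, and N6 bears the negative one along with the phenyl ring. In the second partner, `[CH:7]#[C:5]OC`, C5 carries the methoxy group, C7 carries a hydrogen, and C5-C7 is the triple bond. C9 and N6 are the two ends of the chain through N4, and C5 and C7 are the two ends of the triple bond. Joining end to end brings the methyl-bearing carbon next to the methoxy-bearing carbon. The drawn product holds a five-membered ring with two adjacent nitrogen atoms, and the drawing shows no bond breaking.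

How high is the saddle point on the way to that ring? Energies are given in electronic energy at ωB97M-V/def2-TZVP//B3LYP-D3(BJ)/def2-SVP in the gas phase and a barrier is counted from the complex of the two partners, unless something else is named. On this footing the calculation finds a barrier that comes to 13.8 kcal/mol in electronic energy above the complex of the two partners at ωB97M-V/def2-TZVP//B3LYP-D3(BJ)/def2-SVP in the gas phase.

Does that figure stay the same when the energy of the same structures is worked out in other ways? Level after level on the same structures (the saddle point and the minima on both sides, from B3LYP-D3(BJ)/def2-SVP), the barrier in electronic energy above the complex of the two partners in the gas phase reads 12.5 kcal/mol at B3LYP-D3(BJ)/def2-SVP, 12.5 kcal/mol at B3LYP-D3(BJ)/def2-TZVP, 15.2 kcal/mol at M06-2X/def2-TZVP and 13.8 kcal/mol at ωB97M-V/def2-TZVP.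

How does each figure compare with the one from the level of the geometry? For the basis set, in electronic energy in the gas phase, the change from B3LYP-D3(BJ)/def2-SVP to B3LYP-D3(BJ)/def2-TZVP//B3LYP-D3(BJ)/def2-SVP moves the barrier, counted from the complex of the two partners, by 0.0 kcal/mol: the two values count as about the same. For the other functional, in electronic energy in the gas phase, the change from B3LYP-D3(BJ)/def2-SVP to M06-2X/def2-TZVP//B3LYP-D3(BJ)/def2-SVP raises the barrier, counted from the complex of the two partners, by 2.7 kcal/mol.

Where does the step lead?

The step has a reaction energy that comes to -102.7 kcal/mol in electronic energy between the minima at the two ends of the path at B3LYP-D3(BJ)/def2-SVP in the gas phase.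

The path shows a reaction energy that comes to -107.0 kcal/mol in electronic energy between the minima at the two ends of the path at ωB97M-V/def2-TZVP//B3LYP-D3(BJ)/def2-SVP in the gas phase.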